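`CCC(CC)[S@@H+:4][SiH2-:3]>>CCC(CC)[S:4][SiH3:3]`

`Brc1ccc(C(c2ccc(Br)cc2)[S@H+:4][SiH2-:3])cc1>>Brc1ccc(C(c2ccc(Br)cc2)[S:4][SiH3:3])cc1`

As drawn, from left to right, either reaction is a shift of a hydrogen from sulfur to silicon in the Lewis adduct of a silylene with a single thiol molecule, the second half of the insertion into the S-H bond, computed in the gas phase.

Both reactions share the same reacting atoms: Si3, S4 and H4. In each reactant, S4 is bonded to Si3, to H4 and to one carbon atom, and it carries a positive formal charge. Si3 carries a negative formal charge and bears two hydrogen atoms in addition to its bond to S4. In both reactions, the Si3-H4 bond forms and the S4-H4 bond breaks. The link between Si3 and S4 is drawn as a single bond on both sides of the arrow. The carbon atom attached to S4 bears one hydrogen atom and stays bonded to S4 throughout the drawn change.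

The two reactions differ in the groups on this carbon atom. The ethyl member has two ethyl groups there. The 4-bromophenyl member has two 4-bromophenyl groups there, each a benzene ring with a bromine atom on the ring carbon opposite the point of attachment. The changed group therefore sits next to S4, an atom that loses a bond, and on neither of the atoms that exchange H4. Each product is a neutral molecule with no formal charges. In it, S4 has two bonds, one to the carbon atom and one to Si3, and Si3 bears three hydrogen atoms, the former H4 among them.

Electronic energy and the gas phase apply to every barrier here; each structure is the one optimised at B3LYP-D3(BJ)/def2-SVP, whatever the level of its energy; both members' barriers are counted from the reactant at its lowest located minimum; no lower barrier is named where the two lie within 1.0 kcal/mol.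

At B3LYP-D3(BJ)/def2-SVP the barrier is 16.3 kcal/mol for the ethyl member and 14.7 kcal/mol for the 4-bromophenyl member: the two lie 1.6 kcal/mol apart, and the 4-bromophenyl member has the lower barrier.

The ethyl member comes to a barrier of 17.4 kcal/mol at B3LYP-D3(BJ)/def2-TZVP, the 4-bromophenyl member to one of 16.1 kcal/mol, a gap of 1.3 kcal/mol with the 4-bromophenyl member as the lower.

The ethyl member's barrier moves by +1.1 kcal/mol from B3LYP-D3(BJ)/def2-SVP to B3LYP-D3(BJ)/def2-TZVP, the 4-bromophenyl member's by +1.4 kcal/mol; with its sign, as the 4-bromophenyl member's barrier less the ethyl member's, the gap reads -1.6 kcal/mol and then -1.3 kcal/mol: a move of 0.3 kcal/mol.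

Among 123 counted pairs that 117 reactions of the class form, 1.3 kcal/mol is the median size of a barrier's move and 0.2 kcal/mol that of a gap's; eight of ten gaps move by 0.4 kcal/mol or less; taken over the 50 pairs whose gap is called at B3LYP-D3(BJ)/def2-SVP: the same order at B3LYP-D3(BJ)/def2-TZVP in 41, the other order in none, too close to call in 9; this pair is among those counted.

If a further pair of this class is in question, the estimate of the gap at B3LYP-D3(BJ)/def2-TZVP is the gap at B3LYP-D3(BJ)/def2-SVP, to within 0.4 kcal/mol in eight cases of ten; against a gap's 0.2 kcal/mol, a barrier's own median move is 1.3 kcal/mol: twice as much or more; the 0.4 kcal/mol comes from the spread of the gaps' moves and says nothing of the error of either level.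

Here the gap moves by 0.3 kcal/mol, which is within the allowance of 0.4 kcal/mol; the order of the two holds, with the 4-bromophenyl member the lower at B3LYP-D3(BJ)/def2-SVP as at B3LYP-D3(BJ)/def2-TZVP.

How often such an estimate holds was counted on some computed cases of the class; for further cases it may hold less often.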